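What happens to this selenium compound when it comes apart into two molecules, and how high is the climb?

Let us start with the bonds in `C[Se@@:3](=[O:8])[CH2:6][CH:7](C1CC1)C1CC1>>C[Se:3][OH:8].C1CC1[C:7](C1CC1)=[CH2:6]`: H7-O8 has to form, and H7-C7 and C6-Se3 have to break. Read the left side atom by atom. Se3 carries a methyl group, the oxygen O8 and the methylene carbon C6. C6 is joined to C7, and C7 holds H7 and two cyclopropyl groups. On the right side, the former H7 sits on O8, and Se3 keeps its methyl group and O8 in `C[Se:3][OH:8]`. O8 is drawn with a double bond to Se3 on the left and a single bond on the right. C6 and C7 stand in a separate molecule, `[CH2:6]=[C:7](C1CC1)C1CC1`, with both cyclopropyl groups still on C7. C7-C6 rises to a double bond. So H7 has to travel from C7 to O8, and C6 has to part from Se3. One molecule goes in and two come out.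

The step drawn here, read from left to right, is a selenoxide syn elimination.

Those changes leave open questions of place and timing, and we take them one at a time as we walk from the reactant end to the product end. Two conventions come along with us. The setting, unless another is named: electronic energy, B3LYP-D3(BJ)/def2-SVP, the gas phase, with a barrier measured from the minimum at the reactant end of the path. By bond order is meant the Wiberg bond order in the IAO basis, by charge the IAO charge. The path runs in one stage.

Watch the distances from H7 to O8 and to C7, and from C6 to Se3: once 3% of the stretch of the path in which the bonds change lies behind, the electronic energy at B3LYP-D3(BJ)/def2-SVP in the gas phase has come to 4.7 kcal/mol above the minimum at the reactant end of the path; H7-O8 measures 1.83 Å (bond order 0.08), H7-C7 measures 1.11 Å (0.84), C6-Se3 measures 2.10 Å (0.80).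

Where does the transition state lie? The transition state comes at 51% of the stretch of the path in which the bonds change.

How high does the path climb? The calculation gives a barrier of 18.3 kcal/mol at B3LYP-D3(BJ)/def2-SVP in the gas phase, in electronic energy, above the minimum at the reactant end of the path. Beside it stands a barrier of 26.0 kcal/mol at ωB97M-V/def2-TZVP//B3LYP-D3(BJ)/def2-SVP in the gas phase, in electronic energy, above the minimum at the reactant end of the path.

Do H7-C7 and H7-O8 change one after the other, or side by side? Along the path H7-C7 and H7-O8 change together.

How do those two bonds stand against each other at the transition state? At the transition state, H7-C7 and H7-O8 are about equally far along.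

And what of H7-C7 against C6-Se3 at that same saddle point? H7-C7 and C6-Se3 are about equally far along at the transition state.

Where does each of the three bonds reach the middle of its change? H7-C7 reaches half of its change at 51% of the stretch of the path in which the bonds change; H7-O8 reaches half of its change at 52% of that stretch; C6-Se3 reaches half of its change at 52% of that stretch.

How much of the change in bond order has happened at the transition state? The three forming and breaking bonds have made 47% of their change in bond order at the transition state, on average: by that measure (under 40% early, over 60% late) it is central; where it lies on the way, in per cent of the stretch, is another measure.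

Now return to H7-O8, H7-C7 and C6-Se3: once 98% of the stretch of the path in which the bonds change lies behind, the electronic energy at B3LYP-D3(BJ)/def2-SVP in the gas phase has come to 1.4 kcal/mol above the minimum at the reactant end of the path; H7-O8 measures 0.98 Å (bond order 0.80), H7-C7 measures 1.95 Å (0.06), C6-Se3 measures 2.87 Å (0.09).

From the point at 98% of that stretch the energy has 10.6 kcal/mol yet to fall to the minimum at the product end of the path. The step carries a reaction energy of -9.2 kcal/mol at B3LYP-D3(BJ)/def2-SVP in the gas phase, in electronic energy, between the minima at the two ends of the path.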